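At the reactant end of the path, before any bond has started to change, the two molecules are still as drawn on the left of the reaction: `CC(C)(C)[CH:3]=[N+:5]=[N-:2].N#C[C:6]#[C:1]C#N>>CC(C)(C)[C@H:3]1[N:5]=[N:2][C:1](C#N)=[C:6]1C#N`. As drawn, from left to right, this step is a 1,3-dipolar cycloaddition of a diazo compound to an alkyne.

The diazo compound is `CC(C)(C)[CH:3]=[N+:5]=[N-:2]`. Its chain of three atoms runs from C3 through N5 to N2. C3 carries one hydrogen and a tert-butyl group, whose central carbon holds three methyl groups. N5 bears the formal positive charge, and N2, at the open end of the chain, bears the formal negative charge. Neither nitrogen carries a substituent. C3-N5 and N5-N2 are both drawn as double bonds. The alkyne is `N#C[C:6]#[C:1]C#N`. Its two carbons, C6 and C1, are joined by a triple bond, and each of them carries one cyano group. The alkyne bears no hydrogen.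

Reading across the arrow, two bonds form: C3-C6 and N2-C1. These two new bonds join the ends of the three-atom chain to the two carbons of the alkyne. C3-N5 drops to a single bond, and C6-C1 drops to a double bond. N5-N2 is drawn as a double bond on both sides of the reaction. No bond of either reactant is lost outright, and the two formal charges on the nitrogens are gone from the drawn product.

That product is `CC(C)(C)[C@H:3]1[N:5]=[N:2][C:1](C#N)=[C:6]1C#N`, a five-membered ring that runs from C3 through N5, N2, C1 and C6 and back to C3. In it, C3 holds four different neighbours: its hydrogen, the tert-butyl group, N5 and C6. It is drawn with one defined configuration. C1 and C6 each keep their cyano group. The bonds to the two cyano groups, to the tert-butyl group and to the hydrogen on C3 stand outside the set of bonds that change.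

Between the two ends of the path lies a saddle point, at which the reacting atoms C3, N5, N2, C1 and C6 form a ring of five atoms. How far have C3-C6 and N2-C1 come at that saddle point, and where does this step stand among its like?

Energies are electronic, at B3LYP-D3(BJ)/def2-SVP in the gas phase, counted from the complex of the two partners; how far a bond has come means the share made of its change in Wiberg bond order between the path's two ends. The barrier comes to 9.0 kcal/mol, the reaction energy to -47.3 kcal/mol. The saddle point in numbers: C3-C6 2.25 Å (bond order 0.30) and N2-C1 2.38 Å (bond order 0.21). The 233 steps of its class, computed alike, have a median of 27% for how far the two forming bonds have come at the saddle point, and eight of ten lie between 23% and 30%; here it is 24% on the mean: this step lies at the lower edge of that span, within a point of its end. Up to a reaction energy of -44.0 kcal/mol, their median, these steps make up the more downhill half, with saddle points at a median of 25%; the other half at 28%: in this class the bonds have come less far at the saddle points of the more downhill steps; this step is of the more downhill half. Its class beside two others computed alike, in the order of their median reaction energies; each gives that median and the median of how far the bonds have come at the saddle points: this step's class, 233 steps: -44.0 kcal/mol, 27%; a [2+2] cycloaddition of a ketene with an alkene to a cyclobutanone, 53 steps: -28.4 kcal/mol, 41%; a [1,7]-sigmatropic hydrogen shift, 67 steps: -3.7 kcal/mol, 49%. In this step's class the bonds have come within 4 points of the class's median in eight of ten or more of the steps: so much to allow for on a next step of the class; less far the more downhill that next step is. On the same geometries the more reliable ωB97M-V/def2-TZVP puts this step's reaction energy about 7 kcal/mol lower than B3LYP-D3(BJ)/def2-SVP does, which would make it about -54 kcal/mol. At ωB97M-V/def2-TZVP the median reaction energy for this step's class would be about -49 kcal/mol in place of -44.0 kcal/mol.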